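Question: the diene `N#C/[CH:2]=[CH:3]/[CH:1]=[CH2:6]` and the nitroso compound `C[N:4]=[O:9]` can close to one ring by an endo ortho or an exo ortho approach; which of the two has which barrier, and in what do the two transition states differ?

Start with the groups around the reacting atoms. In the diene, C2 carries the cyano group and one hydrogen, while C6 at the other terminus is a plain methylene end. C3 and C1 are the inner carbons of the chain. In the nitroso compound, N4 carries a methyl group and is doubly bonded to O9, which bears nothing else.

Both paths change the same bonds. C2-N4 forms and C6-O9 forms. C3-C1 rises to a double bond. C2-C3 drops to a single bond, C1-C6 drops to a single bond, and N4-O9 drops to a single bond. The reacting atoms form a ring of six atoms at either transition state. The endo ortho path gives `C[N:4]1[O:9][CH2:6][CH:1]=[CH:3][C@H:2]1C#N` and the exo ortho path gives `C[N:4]1[O:9][CH2:6][CH:1]=[CH:3][C@@H:2]1C#N`; the drawn products are mirror images, and each path gives both enantiomers. The fork therefore goes by the names endo and exo alone.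

From the structures alone, the forecaster reasoned that a methyl group has no pi system with which to stabilise an endo arrangement. It thought that the endo arrangement would bring this methyl group into unfavourable contact with the hydrogens on C3 and C1. In the forecaster's view the lone pair on nitrogen would be small enough to face the diene at no cost in the exo arrangement, a mistaken premise, since a lone pair so placed is repelled by the diene's pi electrons. The forecaster expected that the exo ortho path would have the lower barrier, by a clear margin.

For the energies, barriers are counted from the separated molecules; unless something else is named they are given in electronic energy, in the gas phase, at ωB97M-V/def2-TZVP//B3LYP-D3(BJ)/def2-SVP. On the order of the two paths: the blind forecast that the exo ortho path would have the lower barrier does not hold: the barrier in electronic energy above the separated molecules at ωB97M-V/def2-TZVP//B3LYP-D3(BJ)/def2-SVP in the gas phase on the exo ortho path, 22.6 kcal/mol, is higher than that on the endo ortho path, 16.6 kcal/mol. As for the size of the difference, the blind forecast of 1.5 kcal/mol for the gap by which the exo ortho path would lie below the other, both barriers taken in electronic energy above the separated molecules at ωB97M-V/def2-TZVP//B3LYP-D3(BJ)/def2-SVP in the gas phase, came out 7.5 kcal/mol too large.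

The verdict of the calculation comes in two statements. The endo ortho path is favoured over the exo ortho path, of the paths computed. Between the two saddle points, the barrier in electronic energy above the separated molecules at ωB97M-V/def2-TZVP//B3LYP-D3(BJ)/def2-SVP in the gas phase of the exo ortho path lies 6.0 kcal/mol above that of the endo ortho path. The products give no handle on this difference: the reaction energy in electronic energy between the separate, relaxed molecules of the two sides at ωB97M-V/def2-TZVP//B3LYP-D3(BJ)/def2-SVP in the gas phase on the endo ortho path, -30.6 kcal/mol, and that on the exo ortho path, -30.6 kcal/mol, are about the same.

Now to what sets the transition states apart, one question at a time. For what follows, the charges are IAO charges and the bond orders are of Wiberg's kind, in the IAO basis, at B3LYP-D3(BJ)/def2-SVP.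

How far have the new bonds come? The mean share of their change in bond order that the two forming bonds have made at the transition state of the endo ortho path, 35%, is smaller than that at the transition state of the exo ortho path, 43%. Accordingly, the transition state of the endo ortho path is early, and the transition state of the exo ortho path is central.

Do the two new bonds advance alike? On one path, at the transition state of the endo ortho path, C6-O9 is less advanced than C2-N4. On the other, C2-N4 and C6-O9 are about equally far along at the transition state of the exo ortho path. The single measure of this is the synchronicity: the synchronicity at the transition state of the exo ortho path, 0.97, is larger than that at the transition state of the endo ortho path, 0.55.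

How is charge spread over the four atoms that make the new bonds? On the nitroso side, the charge on N4 at the transition state of the endo ortho path, 0.12 e, is more positive than that at the transition state of the exo ortho path, 0.02 e. For its neighbour, the charge on O9 at the transition state of the endo ortho path, -0.31 e, is more negative than that at the transition state of the exo ortho path, -0.27 e. On the diene side, the charge on C2 at the transition state of the exo ortho path, -0.14 e, is more negative than that at the transition state of the endo ortho path, -0.10 e. At the methylene end, the charge on C6 at the transition state of the exo ortho path, -0.18 e, is more positive than that at the transition state of the endo ortho path, -0.25 e.

Does the picture of the two barriers remain at the level of the geometries? There, the barrier in electronic energy above the separated molecules at B3LYP-D3(BJ)/def2-SVP in the gas phase on the exo ortho path, 13.6 kcal/mol, is higher than that on the endo ortho path, 7.4 kcal/mol.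

Which charge goes along with the barrier in this pair?

In this pair the lower barrier in electronic energy above the separated molecules at ωB97M-V/def2-TZVP//B3LYP-D3(BJ)/def2-SVP in the gas phase goes with the more positive charge on N4 at the transition state.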